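Let us start with the bonds. In `Fc1ccc([C:4]#[N+:6][O-:8])cc1.C[C:2](C=O)=[CH2:3]>>C[C@@:2]1(C=O)[O:8][N:6]=[C:4](c2ccc(F)cc2)[CH2:3]1` two new bonds are needed: C4-C3 forms, and O8-C2 forms. You can read the partners off the drawing: `Fc1ccc([C:4]#[N+:6][O-:8])cc1` carries the carbon, nitrogen and oxygen atoms in a row, with a formal positive charge on N6 and a formal negative charge on O8, and `C[C:2](C=O)=[CH2:3]` brings the two alkene carbons. The C4-N6 triple bond drops to a double bond, and the C3-C2 double bond drops to a single bond. At the saddle point the reacting atoms form a ring of five atoms, and the aldehyde carbonyl group is s-cis to the reacting C3-C2 double bond.

How high is the barrier? And is there just one number that deserves the name? You need a convention before any number: barriers are counted from the separated molecules; unless something else is named they are given in electronic energy, in the gas phase, at ωB97M-V/def2-TZVP//B3LYP-D3(BJ)/def2-SVP. On that footing the saddle point shows a barrier of 12.5 kcal/mol in electronic energy above the separated molecules at ωB97M-V/def2-TZVP//B3LYP-D3(BJ)/def2-SVP in the gas phase.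

Now change the kind of energy, one step at a time. What does the zero-point energy do? You get a barrier of 13.1 kcal/mol in electronic energy with zero-point energy above the separated molecules at ωB97M-V/def2-TZVP//B3LYP-D3(BJ)/def2-SVP in the gas phase. Next comes the enthalpy, where going from electronic energy to enthalpy at B3LYP-D3(BJ)/def2-SVP in the gas phase moves the barrier, counted from the separated molecules, by 0.4 kcal/mol, which counts as about the same. Then the free energy. The free energy of activation is the difference in free energy between the transition state and the chosen starting point, and it is the quantity that enters the rate constant. For this cycloaddition the computed value is a barrier of 25.0 kcal/mol in free energy (harmonic, 1 atm) above the separated molecules at ωB97M-V/def2-TZVP//B3LYP-D3(BJ)/def2-SVP in the gas phase. What if the low modes are treated after Grimme? The result is a barrier of 25.9 kcal/mol in free energy (low modes after Grimme, 1 atm) above the separated molecules at ωB97M-V/def2-TZVP//B3LYP-D3(BJ)/def2-SVP in the gas phase. And with the other standard state? That leaves you with a barrier of 24.0 kcal/mol in free energy (low modes after Grimme, 1 M) above the separated molecules at ωB97M-V/def2-TZVP//B3LYP-D3(BJ)/def2-SVP in the gas phase.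

So much for the kind of energy. From where do you count? You have a second starting point to choose from. Counted that way, the same saddle point has a barrier of 17.3 kcal/mol in electronic energy above the complex of the two partners at ωB97M-V/def2-TZVP//B3LYP-D3(BJ)/def2-SVP in the gas phase. In free energy you find a barrier of 18.6 kcal/mol in free energy (harmonic, 1 atm) above the complex of the two partners at ωB97M-V/def2-TZVP//B3LYP-D3(BJ)/def2-SVP in the gas phase. How far apart do the two zeros lie at the level of the geometry? There, counted from the complex of the two partners the barrier in electronic energy at B3LYP-D3(BJ)/def2-SVP in the gas phase is 7.3 kcal/mol higher than counted from the separated molecules. The depth of the complex is no sharp number here: in a double-zeta basis close partners borrow each other's basis functions, and that lowers both the complex and the transition state by a few kcal/mol against the separated molecules.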